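Look at what sits on the reacting atoms in `C=C[C:6]#[N+:3][O-:7].CC[C:8]#[C:9]C(=O)OC>>C=C[c:6]1[n:3][o:7][c:9](C(=O)OC)[c:8]1CC`. The step drawn here, read from left to right, is a 1,3-dipolar cycloaddition of a nitrile oxide to an alkyne.

What do you see on the left? Take the nitrile oxide, `C=C[C:6]#[N+:3][O-:7]`, and begin at C6. A vinyl group stands on C6, and C6 is joined to N3 by a triple bond. N3 carries the formal positive charge. O7 is bonded to N3, carries the formal negative charge and bears nothing else. So you have a chain of three atoms, C6, N3 and O7, with the vinyl group at its carbon end.

Now the alkyne, `CC[C:8]#[C:9]C(=O)OC`. What stands on its triple bond? An ethyl group stands on C8, and a methyl ester group is attached to C9 through its carbonyl carbon. Neither alkyne carbon bears a hydrogen, and the two ends of C8-C9 carry different groups.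

Which atom meets which? The labels tell you: the carbon end of the chain meets the ethyl-bearing carbon, and the oxygen end meets the ester-bearing carbon. Two bonds form, C6-C8 and O7-C9. C6-N3 drops to a double bond, and C8-C9 drops to a double bond. At the saddle point, the reacting atoms form a ring of five atoms.

What is new in the product, `C=C[c:6]1[n:3][o:7][c:9](C(=O)OC)[c:8]1CC`? It has a five-membered isoxazole ring. C6 still bears the vinyl group, C8 the ethyl group and C9 the methyl ester group, and no atom carries a formal charge.

Electronic energies in the gas phase, barriers from the separated molecules; both levels on geometries from B3LYP-D3(BJ)/def2-SVP. 11.9 kcal/mol at B3LYP-D3(BJ)/def2-SVP, 14.7 kcal/mol at B3LYP-D3(BJ)/def2-TZVP: this step's barrier moves by +2.8 kcal/mol between the two. Over 107 steps of the class, computed alike, that change has a median of +2.8 kcal/mol; its middle eight tenths run from +2.2 kcal/mol to +3.7 kcal/mol: this step lies inside that span. For a next step of this class computed alike: add the class's median to the barrier at B3LYP-D3(BJ)/def2-SVP and allow for 0.9 kcal/mol: so near the sum came to the barrier at B3LYP-D3(BJ)/def2-TZVP in eight of ten or more of these steps. Tried on this step: 14.7 kcal/mol expected, 14.7 kcal/mol found at B3LYP-D3(BJ)/def2-TZVP: off by 0.0 kcal/mol, inside the allowance.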